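`COC(=O)O[C:8](=[CH2:1])[CH2:6][O:5][C:9]#[N:4]`

How far does the barrier of this shift move when the group on C8 is changed from methoxycarbonyloxy to propanoyl?

Let us begin with the drawings and take them slowly. The first member is `COC(=O)O[C:8](=[CH2:1])[CH2:6][O:5][C:9]#[N:4]>>COC(=O)O[C:8]([CH2:1][N:4]=[C:9]=[O:5])=[CH2:6]`, and the second is `CCC(=O)[C:8](=[CH2:1])[CH2:6][O:5][C:9]#[N:4]>>CCC(=O)[C:8]([CH2:1][N:4]=[C:9]=[O:5])=[CH2:6]`. In the first, C8 carries the methoxycarbonyloxy group through an oxygen atom. In the second, C8 carries the propanoyl group through its carbonyl carbon. Everything else is shared. C8 is double-bonded to the methylene carbon C1 and single-bonded to C6, C6 carries O5, O5 carries C9, and C9 is triple-bonded to N4. Reading across the arrow, N4-C1 forms and O5-C6 breaks in the same step. C8-C1 drops to a single bond and N4-C9 to a double bond, while C6-C8 and O5-C9 rise to double bonds. At the transition state the reacting atoms form a ring of six atoms. The changed group therefore stands on an atom that neither gains nor loses a partner, and that atom is next to both carbons that do.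

What might one look for here? The forecaster reasoned that the allyl fragment would take on partial positive charge at the transition state. The forecaster thought that the oxygen on C8 would push electron density into that fragment and support the charge, which is probably mistaken: an allyl unit carries such charge on its end carbons, and a carbonate oxygen on the middle carbon mainly withdraws by induction. The propanoyl carbonyl should pull density away from C8 and disfavour that charge. The forecaster also reasoned that the conjugation of the propanoyl reactant would be partly disturbed on the way to the transition state. The forecaster concluded that the methoxycarbonyloxy member would have the lower barrier, and it reasoned that both effects would stay moderate.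

The setting, unless another is named: electronic energy, ωB97M-V/def2-TZVP//B3LYP-D3(BJ)/def2-SVP, the gas phase; a barrier is measured from the reactant at its lowest located minimum. On the order of the two members, the blind forecast that the methoxycarbonyloxy member would have the lower barrier does not hold: the barrier in electronic energy above the reactant at its lowest located minimum at ωB97M-V/def2-TZVP//B3LYP-D3(BJ)/def2-SVP in the gas phase for the methoxycarbonyloxy member, 22.0 kcal/mol, is higher than that for the propanoyl member, 18.7 kcal/mol. The blind forecast of 2.0 kcal/mol for the gap by which the methoxycarbonyloxy member would lie below the other, both barriers taken in electronic energy above the reactant at its lowest located minimum at ωB97M-V/def2-TZVP//B3LYP-D3(BJ)/def2-SVP in the gas phase, came out 5.3 kcal/mol too large. In the calculation, the barrier in electronic energy above the reactant at its lowest located minimum at ωB97M-V/def2-TZVP//B3LYP-D3(BJ)/def2-SVP in the gas phase of the propanoyl member lies 3.3 kcal/mol below that of the methoxycarbonyloxy member.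

Now look at each transition state, one bond at a time. The new bond closes at C1, next to C8. N4-C1 at the transition state of the propanoyl member, 2.33 Å, is shorter than that bond at the transition state of the methoxycarbonyloxy member, 2.38 Å. On the other side of C8 stands C6, where the old bond to oxygen breaks. O5-C6 at the transition state of the propanoyl member, 1.98 Å, is shorter than that bond at the transition state of the methoxycarbonyloxy member, 2.02 Å.

Next comes the question of how far each bond has come, and here the bond orders are of Wiberg's kind, in the IAO basis, at B3LYP-D3(BJ)/def2-SVP. At the transition state of the methoxycarbonyloxy member, O5-C6 is further along than N4-C1, and O5-C6 is further along than N4-C1 at the transition state of the propanoyl member. Over both bonds, the mean share of their change in bond order that the two forming and breaking bonds have made at the transition state of the methoxycarbonyloxy member, 40%, and that at the transition state of the propanoyl member, 38%, are about the same. On the whole path, the transition state is early in both members. For how evenly the two bonds change, the methoxycarbonyloxy member shows a synchronicity of 0.52 at the transition state of the methoxycarbonyloxy member, and the propanoyl member shows a synchronicity of 0.57 at the transition state of the propanoyl member.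

At the end of the step, the reaction energy in electronic energy between the reactant and the product, each at its lowest located minimum at ωB97M-V/def2-TZVP//B3LYP-D3(BJ)/def2-SVP in the gas phase for the methoxycarbonyloxy member, -27.6 kcal/mol, and that for the propanoyl member, -27.1 kcal/mol, are about the same. For comparison, the barrier in electronic energy above the reactant at its lowest located minimum at B3LYP-D3(BJ)/def2-SVP in the gas phase for the methoxycarbonyloxy member, 18.9 kcal/mol, is higher than that for the propanoyl member, 15.2 kcal/mol.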